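Given `C[CH:2](C)[CH2:6][OH:1].O=[C:4]=[O:3]>>C[CH:2](C)[C:4](=O)[OH:3].[O:1]=[CH2:6]`, the forecaster pictured a ring of six atoms. Partner A is `C[CH:2](C)[CH2:6][OH:1]`, which bears O1, C2, C6 and H1, and partner B is `O=[C:4]=[O:3]`, which bears O3 and C4. In partner A, C2 carries two methyl groups and is bonded to C6, and C6 carries O1, which carries H1. In partner B, C4 stands between two oxygens, and one of them is O3. Two bonds form, C2-C4 and O3-H1, and two break, C2-C6 and O1-H1. On the right of the arrow, C4 is the acid carbon on C2, and C6 and O1 have left as formaldehyde.

That ring would run through C2, C6, O1, H1, O3 and C4. The forecaster reasoned that C2 would attack C4 as H1 moved from O1 to O3. A single bond between two saturated carbons would have to break, and the forecaster judged that a great deal to ask. The forecaster expected C2 to take on carbanion-like character near the midpoint. The forecaster reasoned that the two methyl groups on C2 would do little to ease this. Partner B was expected to resist bending, and that cost should be repaid only once the new bond was formed. The forecaster argued that the reaction would be uphill, since a strong double bond would be given up for the poor compensation of the carbonyl in formaldehyde. That should push the transition state toward products. The forecaster thought C2 would need the cleavage of C2-C6 well on its way before it could attack. C2-C4 was expected to be somewhat longer than C2-C6 at the transition state. The forecaster judged the transition state central.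

Now for the calculation, and first for what the step costs. The level is ωB97M-V/def2-TZVP//B3LYP-D3(BJ)/def2-SVP in the gas phase and the energies are given in electronic energy, unless something else is named; a barrier is counted from the separated molecules. Between the two sides of the arrow lies a reaction energy of 22.6 kcal/mol in electronic energy between the separate, relaxed molecules of the two sides at ωB97M-V/def2-TZVP//B3LYP-D3(BJ)/def2-SVP in the gas phase. One figure for the climb is a 75.5 kcal/mol barrier in electronic energy above the separated molecules at B3LYP-D3(BJ)/def2-SVP in the gas phase. The second figure is an 83.6 kcal/mol barrier in electronic energy above the separated molecules at ωB97M-V/def2-TZVP//B3LYP-D3(BJ)/def2-SVP in the gas phase. The blind forecast of 68.0 kcal/mol for the barrier in electronic energy above the separated molecules at ωB97M-V/def2-TZVP//B3LYP-D3(BJ)/def2-SVP in the gas phase was 15.6 kcal/mol too low.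

Where does that energy go? Both bonds that break, C2-C6 and O1-H1, lie in partner A. Its bill is 86.2 kcal/mol of electronic energy to distort partner A into its transition-state shape at B3LYP-D3(BJ)/def2-SVP in the gas phase. Partner B has to pay 33.4 kcal/mol of electronic energy to distort partner B into its transition-state shape at B3LYP-D3(BJ)/def2-SVP in the gas phase. The contact between the two brings an electronic interaction energy of -44.2 kcal/mol between the two distorted partners at the transition state at B3LYP-D3(BJ)/def2-SVP in the gas phase.

Which way does charge run between them? The charges are IAO charges and the bond orders are of Wiberg's kind, in the IAO basis, at B3LYP-D3(BJ)/def2-SVP. Partner A has given up 0.36 e of charge at the transition state, and partner B has taken up 0.36 e of charge at the transition state. On the orbital side, the gap from the HOMO of partner A to the LUMO of partner B at B3LYP-D3(BJ)/def2-SVP, 8.1 eV, is smaller than the gap from the HOMO of partner B to the LUMO of partner A at B3LYP-D3(BJ)/def2-SVP, 11.4 eV.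

Now the bonds themselves, one at a time, beginning with the two between carbons. The new carbon-carbon bond shows a C2-C4 distance of 1.53 Å at the product end of the path, against a C2-C4 distance of 1.97 Å at the transition state. The forecast of 2.15 Å for C2-C4 was 0.18 Å too long. The carbon-carbon bond that breaks shows a C2-C6 distance of 1.54 Å at the reactant end of the path, against a C2-C6 distance of 2.25 Å at the transition state. The forecast of 2.05 Å for C2-C6 was 0.20 Å too short.

H1 is the atom in transit between the two oxygens. Its old bond shows an O1-H1 distance of 0.97 Å at the reactant end of the path, against an O1-H1 distance of 1.05 Å at the transition state. Its new bond shows an O3-H1 distance of 1.43 Å, against an O3-H1 distance of 0.98 Å at the product end of the path. The two carbon-oxygen bonds of the ring come in with a C6-O1 bond order of 1.39 at the transition state and a C4-O3 bond order of 1.51. For the two bonds that form, the bond order of C2-C4 at the transition state, 0.48, is larger than that of O3-H1, 0.25. For the two that break, the bond order of O1-H1 at the transition state, 0.60, is larger than that of C2-C6, 0.35.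

How far has each of the four come? C2-C4 has covered 51% of the way to its product bond order at the transition state, and C2-C6 has covered 64% of the way to its product bond order. O3-H1 has covered 29% of the way to its product bond order, and O1-H1 has covered 32% of the way to its product bond order. On average the four forming and breaking bonds stand at 44% of their change in bond order. The blind forecast that the transition state would be central holds: this is a central transition state.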